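`C[C:7](=O)[CH:1](C)C[C:6](=O)[OH:4]`

Four atoms make up the ring in which the bonds change at the saddle point: C1, C6, O4 and C7. In the reactant `C[C:7](=O)[CH:1](C)C[C:6](=O)[OH:4]`, C1 is the carbon that bears a methyl group, the acetyl carbon C7 and a methylene group. That methylene group leads on to the carboxyl carbon C6, which holds the hydroxyl oxygen O4. The step `C[C:7](=O)[CH:1](C)C[C:6](=O)[OH:4]>>C[CH:1]1C[C:6]1=O.C[C:7](=O)[OH:4]` exchanges partners within these four atoms. C1-C7 breaks and C6-O4 breaks. C1-C6 forms and C7-O4 forms. The new bond joins two carbons that already share the methylene group as a neighbour, so a ring of three carbons closes in the product `CC1CC1=O`. The hydroxyl group passes to the acetyl carbon, and the second product is `CC(=O)O`.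

The saddle point and the minima on both sides of it were optimised once, and every other level enters as a single point on those structures. How high is the barrier of this exchange, and what does each of the other levels give for it? Before any energy is named, the convention: the level is B3LYP-D3(BJ)/def2-SVP in the gas phase and the energies are given in electronic energy, unless something else is named; a barrier is counted from the minimum at the reactant end of the path.

For the climb to the saddle point, the barrier in electronic energy above the minimum at the reactant end of the path in the gas phase, always with the saddle point and the minima on both sides as optimised at B3LYP-D3(BJ)/def2-SVP, comes to 95.1 kcal/mol at B3LYP-D3(BJ)/def2-SVP, 95.4 kcal/mol at B3LYP/def2-SVP, 98.0 kcal/mol at M06-2X/def2-TZVP and 97.7 kcal/mol at ωB97M-V/def2-TZVP.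

The same question can be put for the energy between the two ends of the path. The geometry's own level yields a 34.3 kcal/mol reaction energy in electronic energy between the minima at the two ends of the path at B3LYP-D3(BJ)/def2-SVP in the gas phase. With the dispersion term left out, the calculation finds a 30.6 kcal/mol reaction energy in electronic energy between the minima at the two ends of the path at B3LYP/def2-SVP//B3LYP-D3(BJ)/def2-SVP in the gas phase. The next single point returns a 35.0 kcal/mol reaction energy in electronic energy between the minima at the two ends of the path at M06-2X/def2-TZVP//B3LYP-D3(BJ)/def2-SVP in the gas phase. The remaining one comes to a 35.8 kcal/mol reaction energy in electronic energy between the minima at the two ends of the path at ωB97M-V/def2-TZVP//B3LYP-D3(BJ)/def2-SVP in the gas phase.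

How does each barrier stand against that of the geometry's own level? As for the dispersion term, at B3LYP-D3(BJ)/def2-SVP, in electronic energy, the D3(BJ) dispersion term moves the barrier, counted from the minimum at the reactant end of the path, by 0.3 kcal/mol, which counts as about the same. Next, in electronic energy in the gas phase, the change from B3LYP-D3(BJ)/def2-SVP to M06-2X/def2-TZVP//B3LYP-D3(BJ)/def2-SVP raises the barrier, counted from the minimum at the reactant end of the path, by 2.9 kcal/mol. Finally, in electronic energy in the gas phase, the change from B3LYP-D3(BJ)/def2-SVP to ωB97M-V/def2-TZVP//B3LYP-D3(BJ)/def2-SVP raises the barrier, counted from the minimum at the reactant end of the path, by 2.6 kcal/mol.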